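In `COC(=O)[c:4]1[n:1][n:2][cH:6][n:8][n:9]1.CC(=O)[C:7]#[CH:3]>>COC(=O)[C@:4]12[N:1]=[N:2][C@H:6]([N:8]=[N:9]1)[CH:3]=[C:7]2C(C)=O`, a methyl ester group sits on C4 of the azine and a hydrogen on C6, while an acetyl group sits on C7 of the alkyne and a hydrogen on C3. The azine is a six-membered ring of four nitrogen atoms and two carbon atoms, in the sequence C4, N1, N2, C6, N8, N9. The alkyne is a four-carbon ketone, and its triple bond C7-C3 ends in the hydrogen-bearing C3.

The step drawn here, read from left to right, is a Diels-Alder reaction of an azine with an alkyne.

The product, `COC(=O)[C@:4]12[N:9]=[N:8][C@H:6]([CH:3]=[C:7]1C(C)=O)[N:2]=[N:1]2`, is a bicyclic adduct. Two bonds form: C4-C7 joins the ester-bearing ring carbon to the acetyl-bearing alkyne carbon, and C6-C3 joins the other ring carbon to the terminal alkyne carbon. The drawing shows no bond gone; the remaining changes are changes of bond order. C7-C3 passes from a triple bond in the alkyne to a double bond in the product. C4-N1, C4-N9, N2-C6 and N8-C6 each drop to a single bond. N1-N2 and N9-N8 each rise to a double bond. C4 and C6 are the bridgeheads of the product, linked by three bridges of two atoms each: N1 and N2, N9 and N8, C7 and C3. The neighbours of C4 are the ester carbon, N1, N9 and C7; those of C6 are a hydrogen, N2, N8 and C3. The ester group and the acetyl group stand on the adjacent atoms C4 and C7, and C4 and C6 are both stereocentres as drawn.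

All energies are electronic energies in the gas phase; a reaction energy is the difference between the separate, relaxed molecules of the two sides; the geometries come from B3LYP-D3(BJ)/def2-SVP and stay the same at both levels. The reaction energy of this step is -47.4 kcal/mol at B3LYP-D3(BJ)/def2-SVP, -41.3 kcal/mol at B3LYP-D3(BJ)/def2-TZVP, a shift of +6.1 kcal/mol. In this class, with 182 steps counted, the same change of level shifts the reaction energy by +5.2 kcal/mol in the median, by +4.1 kcal/mol to +6.1 kcal/mol in eight of ten; among those counted, this step lies at the upper end of that span. For a further step in this class, add 5.2 kcal/mol to its reaction energy at B3LYP-D3(BJ)/def2-SVP to estimate the one at B3LYP-D3(BJ)/def2-TZVP, give or take 1.1 kcal/mol, as far as that span reaches from the median; such a margin covers the move from one level to the other and says nothing of the error left at the second. This step by the rule: -47.4 kcal/mol plus 5.2 kcal/mol comes to -42.2 kcal/mol; at B3LYP-D3(BJ)/def2-TZVP the calculation gives -41.3 kcal/mol; the two values lie 0.9 kcal/mol apart, inside the margin; without the median shift the two values lie 6.1 kcal/mol apart.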